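`C[Si](C)(C)C[C:6](=O)[O:3]/[CH:4]=[CH:9]\[CH:2]=[N:8]\C>>C[Si](C)(C)C[C:6](=O)[N:8](C)/[CH:2]=[CH:9]\[CH:4]=[O:3]`

`C/[N:8]=[CH:2]/[CH:9]=[CH:4]\[O:3][C:6](=O)c1ccc(C#N)cc1>>C[N:8](/[CH:2]=[CH:9]\[CH:4]=[O:3])[C:6](=O)c1ccc(C#N)cc1`

The two reactions drawn here belong to one class: read from left to right, each is a 1,5-shift of an acyl group from oxygen to nitrogen.

The (trimethylsilyl)methyl member and the 4-cyanophenyl member share the same reacting chain. N8 carries a methyl group and is double-bonded to C2, C2 is singly bonded to C9, C9 is double-bonded to C4, and C4 is singly bonded to O3. O3 is bonded to the carbonyl carbon C6, which makes each reactant an enol ester with an imine at the other end of its chain. In both reactions, the new bond N8-C6 forms and the bond O3-C6 breaks. Along the chain, N8-C2 drops to a single bond, C2-C9 rises to a double bond, C9-C4 drops to a single bond, and C4-O3 rises to a double bond. The one group that is changed stands on C6, an atom that gains one bond and loses another. In the (trimethylsilyl)methyl member, C6 carries a methylene carbon bonded to a silicon atom with three methyl groups, which places the silicon one carbon away from C6. In the 4-cyanophenyl member, C6 is bonded directly to a benzene ring, and the cyano group stands on the ring carbon opposite the point of attachment, away from the reacting atoms. The products are amides: N8 carries the methyl group, C2 and C6, and C6 retains its carbonyl oxygen and the changed group. C2 is double-bonded to C9, and C4 with O3 forms an aldehyde group.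

The numbers compared are barriers at B3LYP-D3(BJ)/def2-SVP in the gas phase; both members' barriers are counted from the reactant at its lowest located minimum; both kinds of energy rest on the geometries computed at B3LYP-D3(BJ)/def2-SVP, and the harmonic frequencies are computed there too; a gap is called only where it is larger than 1.0 kcal/mol; a free energy here means 298.15 K and an ideal gas at 1 atm for every molecule.

For the (trimethylsilyl)methyl member the barrier in electronic energy is 13.7 kcal/mol, for the 4-cyanophenyl member it is 11.4 kcal/mol: the 4-cyanophenyl member has the lower barrier, by 2.3 kcal/mol.

In free energy, the (trimethylsilyl)methyl member has a barrier of 15.9 kcal/mol and the 4-cyanophenyl member one of 13.2 kcal/mol; the 4-cyanophenyl member's is the lower by 2.7 kcal/mol.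

The (trimethylsilyl)methyl member's barrier moves by +2.2 kcal/mol from electronic energy to free energy, the 4-cyanophenyl member's by +1.8 kcal/mol; the gap, the 4-cyanophenyl member's barrier less the (trimethylsilyl)methyl member's, goes from -2.3 kcal/mol to -2.7 kcal/mol: a move of 0.4 kcal/mol.

Taking the counted pairs of the class together, 171 pairs of 150 reactions, 2.2 kcal/mol is the median size of a barrier's move and 0.4 kcal/mol that of a gap's; eight of ten gaps move by 1.0 kcal/mol or less; among the 103 pairs with a called gap in electronic energy the order is the same in free energy for 92, the other way round for none and too close to call for 11; the count takes in this pair too.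

As for a further pair of this class, the gap in free energy is usually found within 1.0 kcal/mol of the gap in electronic energy; a single barrier is another matter: its median move, 2.2 kcal/mol, is at least twice the gap's, 0.4 kcal/mol; how true the harmonic treatment is lies outside these numbers.

Here the gap moves by 0.4 kcal/mol, which is within the allowance of 1.0 kcal/mol; the pair's order holds: the 4-cyanophenyl member has the lower barrier in electronic energy and in free energy.

How often such an estimate holds was counted on some computed cases of the class; for further cases it may hold less often.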